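`C=C/[CH:2]=[C:9](COC)\[CH:4]=[CH:5]/[CH3:6]`

Let us begin with what sits around the reacting atoms. C6 is a methyl carbon at the end of the chain, and it carries H6. C5 and C4 form a double bond beside it. C4 is joined to C9, which bears the methoxymethyl group, and C9 is double-bonded to C2, which bears a vinyl group. We write the step out in full: `C=C/[CH:2]=[C:9](COC)\[CH:4]=[CH:5]/[CH3:6]>>C=C[CH2:2]/[C:9](COC)=[CH:4]\[CH:5]=[CH2:6]`.

The step drawn here, read from left to right, is a [1,5]-sigmatropic hydrogen shift.

On the board, H6-C2 forms and H6-C6 breaks. C9-C2 drops to a single bond, and C4-C9 rises to a double bond. C5-C4 drops to a single bond, and C6-C5 rises to a double bond.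

What would one expect from the structures alone? The forecaster reasoned that conjugation would run through the reactant as a triene, and that a saturated C2 in the product would isolate the vinyl group. The forecaster argued that trading the internal alkene for a terminal one at C6-C5 would cost energy as well. The forecaster concluded that the step should be uphill. The forecaster reasoned that the transition state should only partly retain the conjugation of the reactant, and that this should raise the barrier. It reasoned that an uphill step should have a later and higher transition state.

Let us fix the convention here: unless something else is named, barriers are counted from the reactant at its lowest located minimum and given in electronic energy, in the gas phase, at ωB97M-V/def2-TZVP//B3LYP-D3(BJ)/def2-SVP. The calculation arrives at a barrier that comes to 40.6 kcal/mol in electronic energy above the reactant at its lowest located minimum at ωB97M-V/def2-TZVP//B3LYP-D3(BJ)/def2-SVP in the gas phase. The blind forecast of 38.0 kcal/mol for the barrier in electronic energy above the reactant at its lowest located minimum at ωB97M-V/def2-TZVP//B3LYP-D3(BJ)/def2-SVP in the gas phase came out 2.6 kcal/mol too low.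

Now we ask where the count starts. The minimum at the reactant end of the path is a starting point of its own, and from there we have a barrier that comes to 36.2 kcal/mol in electronic energy above the minimum at the reactant end of the path at ωB97M-V/def2-TZVP//B3LYP-D3(BJ)/def2-SVP in the gas phase.

Next we keep the structures and change the method. Level after level on the same structures (the saddle point and the minima on both sides, from B3LYP-D3(BJ)/def2-SVP), the barrier in electronic energy above the reactant at its lowest located minimum in the gas phase reads 37.3 kcal/mol at B3LYP-D3(BJ)/def2-SVP, 40.9 kcal/mol at B3LYP/6-31G(d), 40.6 kcal/mol at M06-2X/6-31G(d), 40.5 kcal/mol at ωB97X-D/def2-TZVP and 40.6 kcal/mol at ωB97M-V/def2-TZVP. We can also measure each move away from the level of the geometry. In electronic energy in the gas phase, the change from B3LYP-D3(BJ)/def2-SVP to B3LYP/6-31G(d)//B3LYP-D3(BJ)/def2-SVP raises the barrier, counted from the reactant at its lowest located minimum, by 3.6 kcal/mol. On the same footing, in electronic energy in the gas phase, the change from B3LYP-D3(BJ)/def2-SVP to M06-2X/6-31G(d)//B3LYP-D3(BJ)/def2-SVP raises the barrier, counted from the reactant at its lowest located minimum, by 3.3 kcal/mol. Then, in electronic energy in the gas phase, the change from B3LYP-D3(BJ)/def2-SVP to ωB97X-D/def2-TZVP//B3LYP-D3(BJ)/def2-SVP raises the barrier, counted from the reactant at its lowest located minimum, by 3.2 kcal/mol.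

The medium comes last on our board. Going from the gas phase to a conductor-like polarizable continuum model of toluene at B3LYP-D3(BJ)/def2-SVP, in electronic energy, moves the barrier, counted from the reactant at its lowest located minimum, by 0.1 kcal/mol: the two values count as about the same. Alongside it, going from the gas phase to the SMD (solvation model based on density) continuum model of toluene at B3LYP-D3(BJ)/def2-SVP, in electronic energy, moves the barrier, counted from the reactant at its lowest located minimum, by 0.3 kcal/mol: the two values count as about the same. Next, going from the gas phase to a conductor-like polarizable continuum model of acetonitrile at B3LYP-D3(BJ)/def2-SVP, in electronic energy, moves the barrier, counted from the reactant at its lowest located minimum, by 0.2 kcal/mol: the two values count as about the same. And then, going from the gas phase to the SMD (solvation model based on density) continuum model of acetonitrile at B3LYP-D3(BJ)/def2-SVP, in electronic energy, moves the barrier, counted from the reactant at its lowest located minimum, by 0.4 kcal/mol: the two values count as about the same.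

Where does the step lead? The step ends with a 3.4 kcal/mol reaction energy in electronic energy between the reactant and the product, each at its lowest located minimum at ωB97M-V/def2-TZVP//B3LYP-D3(BJ)/def2-SVP in the gas phase. The blind forecast of 7.0 kcal/mol for the reaction energy in electronic energy between the reactant and the product, each at its lowest located minimum at ωB97M-V/def2-TZVP//B3LYP-D3(BJ)/def2-SVP in the gas phase came out 3.6 kcal/mol too high. The path shows a 1.9 kcal/mol reaction energy in electronic energy between the minima at the two ends of the path at ωB97M-V/def2-TZVP//B3LYP-D3(BJ)/def2-SVP in the gas phase. The same path also shows a 3.6 kcal/mol reaction energy in electronic energy between the minima at the two ends of the path at B3LYP-D3(BJ)/def2-SVP in the gas phase.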